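The step makes a bond to nitrogen and removes a contact to gold: `[Au+:4]<-1(<-[C:1](C)#[C:3]1c1cc([C@H]2O[C@@H]2C(c2ccc(cc2)-c2ccccc2)=O)ccc1[NH2:2])<-[C:5]1N(C)C(=C(C)N1C)C>>[Au:4]([C:3]1=[C:1](C)[NH2+:2]c2ccc(cc21)[C@@H]1[C@H](O1)C(=O)c1ccc(-c2ccccc2)cc1)<-[C:5]1N(C)C(C)=C(C)N1C`. As the drawing has it, C1-N2 forms while Au4-C1 breaks. The step is the attack of an ortho heteroatom on an aryl alkyne bound to gold. At the start, Au4 holds the alkyne carbons C1 and C3 side-on. The ligands on Au4 at the start include a tetramethyl imidazolylidene carbene, and its carbene carbon is C5. The origin of the energies and structures is OrbMol v2, which is a neural network potential. The alkyne carries a methyl group on C1 and joins C3 to an aryl ring. That ring bears the amino nitrogen N2 ortho to the alkyne and, para to N2, an oxirane ring that leads on to a biphenyl ketone. At the end, a five-membered ring holds C1, C3, N2 and two aryl carbons, and Au4 sits on C3 alone, with the carbene as its other ligand. The drawing leaves several matters open. How far apart are N2 and C1 at the saddle? How far has Au4 left C1 by then, and how does it sit on C3? How much does the alkyne stretch? Does the carbene side of the metal stay in place? At the transition state C1-N2 is 2.32 Å, at the end 1.52 Å. At the start Au4-C1 is 2.26 Å, at the saddle point 2.74 Å, at the end 3.06 Å. Au4-C3 goes from 2.23 Å through 2.09 Å in the transition state to 2.05 Å. The angle Au4-C3-C1 reads 107° at the saddle, against 76° at the start and 128° at the end. C3-C1 is 1.23 Å at the start, 1.26 Å in the transition structure and 1.33 Å at the end. Au4-C5 is 2.04 Å at the start, 2.04 Å at the saddle and 2.06 Å at the end. The angle C5-Au4-C3 moves from 174° at the saddle to 178° at the end. The whole bears a single positive charge overall, with no counterion. OrbMol v2 was fitted to ωB97M-V/def2-TZVPD; a small network taught at this level on like steps corrected the electronic energies. The electronic energies hold no zero-point energy. Barriers count from the starting form, as gas-phase electronic energy. This step carries a 16.0 kcal/mol barrier. One initial conformer underlies the barrier. The end lies 4.8 kcal/mol below the start, which leaves an activation barrier of 20.8 kcal/mol for the way back.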